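Groups at the reacting atoms first. The nitrile ylide `C[C:4]#[N+:6][CH2-:5]` has a methyl group on C4, a formal plus charge on N6 and a formal minus charge on C5, a bare methylene end. The alkene `C[C:7](Oc1ccccc1)=[CH2:1]` carries a methyl group and a phenoxy group on C7, and its other end, C1, is a bare methylene. The product as drawn is `C[C:4]1=[N:6][CH2:5][C@:7](C)(Oc2ccccc2)[CH2:1]1`. As drawn, from left to right, this step is a 1,3-dipolar cycloaddition of a nitrile ylide to an alkene. Two bonds form: C4-C1 joins the methyl-bearing end of the ylide to the methylene end of the alkene, and C5-C7 joins the ylide's methylene end to the carbon with the phenoxy group. C1-C7 drops to a single bond. New in the product is a five-membered ring of C4, N6, C5, C7 and C1, with a double bond from C4 to N6 and no formal charge on N6 or C5. C4 now bears a methyl group and the ring double bond, C1 and C5 are ring methylene groups, and C7 is a stereocentre with methyl and phenoxy groups. Counted from the separated molecules: electronic energies, gas phase, geometries from B3LYP-D3(BJ)/def2-SVP throughout. This step's barrier is 11.1 kcal/mol at M06-2X/def2-TZVP and 11.0 kcal/mol at ωB97M-V/def2-TZVP: it moves by -0.1 kcal/mol. Among the 105 steps of its class computed alike the median move is -0.2 kcal/mol; between -0.5 kcal/mol and +0.1 kcal/mol lie eight of ten: this step lies inside that span. The class's median move is small, -0.2 kcal/mol, so it is the allowance that counts; what carries over to a next step computed alike is the barrier at M06-2X/def2-TZVP plus the class's median, with an allowance of 0.3 kcal/mol, as an estimate of the barrier at ωB97M-V/def2-TZVP: eight of ten or more of the counted steps lay inside. This step's own barriers, 11.1 kcal/mol at M06-2X/def2-TZVP and 11.0 kcal/mol at ωB97M-V/def2-TZVP, differ by 0.1 kcal/mol; the sum with the median, 10.9 kcal/mol, is 0.1 kcal/mol off, within the allowance. This step is not among the 105 steps counted.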